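I start where the forecaster started. It saw the two structures, the bonds that change, the level, the medium and the question. It saw no number of the calculation: no energy, no distance, no charge. I take up the same drawing: `COC(=O)O[B:8](OC(=O)OC)[C@H:3]1[CH:5]=[CH:2][CH:7]=[CH:9]1>>COC(=O)O[B:8](OC(=O)OC)[C@@H:5]1[CH:3]=[CH:9][CH:7]=[CH:2]1`.

The step drawn here, read from left to right, is a [1,5]-sigmatropic shift of a boryl group around a cyclopentadiene ring.

The molecules on the two sides of this step are the same, though atoms have changed places: the step is degenerate.

Now I read the drawing atom by atom. The ring has five carbons. On the left, B8 sits on C3, and the ring neighbours of C3 are C5 and C9. The double bonds on the left are C5-C2 and C7-C9. B8 also carries two oxygens, and each oxygen belongs to a carbonate ester group. On the right, B8 sits on C5. B8-C5 forms and B8-C3 breaks. C3-C9 rises to a double bond, and so does C2-C7. C5-C2 drops to a single bond, and so does C7-C9. That much is plain drawing. Everything past it had to be reasoned.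

The forecaster reasoned that a vacant orbital on boron would accept density from the ring during the transfer. That help should make the barrier small beside a shift of carbon or hydrogen. The forecaster argued that oxygen lone pairs would also feed that orbital. It inferred that boron would then be less able to support a bridge. It thought the carbonyl groups would pull some of that density back. The forecaster concluded that a real barrier would remain and guessed a figure for it.

Then the geometry. The forecaster pictured B8 bridging C3 and C5 symmetrically. By that symmetry, the two boron-carbon bonds should be equal at the saddle point. Each should be stretched past a normal single bond yet stay short enough for overlap. The forecaster guessed one length for both. With equal ends and a symmetric geometry, the transition state should be central.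

That makes four guesses to test: a barrier, two lengths and a position. I take the geometry now and leave the energy for the end.

The bond that has to break starts with a B8-C3 distance of 1.58 Å at the reactant end of the path. The other side of the step has a B8-C5 distance of 1.58 Å at the product end of the path. Now I go to the saddle point. The forming bond comes out with a B8-C5 distance of 1.72 Å at the transition state.

The forecast of 1.95 Å for B8-C5 is 0.23 Å longer than the calculated value.

The breaking bond stands at a B8-C3 distance of 1.78 Å.

The forecast of 1.95 Å for B8-C3 is 0.17 Å longer than the calculated value.

I set the two side by side. B8-C3 at the transition state, 1.78 Å, is longer than B8-C5, 1.72 Å.

Distances are one measure of the bonds, and I want a second one. The charges are IAO charges and the bond orders are of Wiberg's kind, in the IAO basis, at B3LYP-D3(BJ)/def2-SVP. At the saddle point the boron bonds show B8-C5 with a bond order of 0.58 at the transition state and B8-C3 with a bond order of 0.50. The ring adds C3-C9 with a bond order of 1.32 and C2-C7 with a bond order of 1.48. It also has C5-C2 with a bond order of 1.25 and C7-C9 with a bond order of 1.42.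

How far has each boron bond come? B8-C5 stands at 61% of its change in bond order. For the breaking partner, B8-C3 stands at 48% of its change in bond order. Across the pair, on average the two forming and breaking bonds stand at 54% of their change in bond order.

Where, then, does the saddle point sit on the path? The blind forecast that the transition state would be central holds: the saddle point is central. The path has a single stage.

Next I check the charges, each beside its reactant value. At boron I set B8 with a charge of 0.56 e at the reactant end of the path beside B8 with a charge of 0.53 e at the transition state. The carbon that boron leaves has C3 with a charge of -0.27 e at the reactant end of the path, and then C3 with a charge of -0.21 e at the transition state. The carbon that boron reaches has C5 with a charge of -0.14 e at the reactant end of the path, and then C5 with a charge of -0.22 e at the transition state.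

Only the energy is left. What follows is electronic energy with zero-point energy at B3LYP-D3(BJ)/def2-TZVP on geometries from B3LYP-D3(BJ)/def2-SVP in the gas phase wherever nothing else is named, with each barrier counted from the reactant at its lowest located minimum. Across the whole step the calculation has a reaction energy of 0.2 kcal/mol in electronic energy with zero-point energy between the separate, relaxed molecules of the two sides at B3LYP-D3(BJ)/def2-TZVP//B3LYP-D3(BJ)/def2-SVP in the gas phase. The climb itself comes out as a barrier of 9.4 kcal/mol in electronic energy with zero-point energy above the reactant at its lowest located minimum at B3LYP-D3(BJ)/def2-TZVP//B3LYP-D3(BJ)/def2-SVP in the gas phase.

The blind forecast of 16.0 kcal/mol for the barrier in electronic energy with zero-point energy above the reactant at its lowest located minimum at B3LYP-D3(BJ)/def2-TZVP//B3LYP-D3(BJ)/def2-SVP in the gas phase lies 6.6 kcal/mol over the calculated value.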